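On the page the reaction reads `C(C#C/C=C/[C@H](CCCC[CH:9]=[CH2:7])O)#C[C@@H](O)CC.C1([C:6]#[N+:8][O-:5])CCCCC1>>[CH2:7]1[C:6](C2CCCCC2)=[N:8][O:5][C@@H:9]1CCCC[C@H](O)/C=C/C#CC#C[C@@H](O)CC`. The substrate is the long chain on the left: it carries two hydroxyl groups, two triple bonds and an inner alkene, and it ends in a terminal alkene made of C9 and C7. C7 is the bare methylene end, and C9 bears the chain. In the cyclohexyl nitrile oxide, C6 holds the cyclohexyl ring and is triple-bonded to N8, which carries a positive formal charge, while O5 on N8 carries a negative one. In the product, C7-C6 and C9-O5 form, C7-C9 turns into a single bond, and C6-N8 is drawn as a double bond. The product has a five-membered ring.

Read left to right, the step is a cycloaddition of a nitrile oxide to a terminal alkene.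

The forecaster was shown the drawings, the bonds that change, the method and what was asked, but no number. The forecaster expected C7-C6 to be the shorter of the two forming bonds at the saddle point. It reasoned that the substituted carbon C9 would be more hindered and that the oxygen end would hang back as the dipole bent. The forecaster reasoned that a nitrile oxide would be a reactive dipole and that the strongly exothermic ring formation would keep the barrier in check. It thought that the alkyl groups on both partners would do little to the intrinsic barrier. It argued that dispersion between the partners should lower the barrier slightly.

The origin of the energies and geometries is OrbMol v2 (a neural network potential). The potential imitates ωB97M-V/def2-TZVPD. Geometries and energies both carry a correction from a small network trained on related steps at the potential's target DFT level. Barriers are counted from the separate molecules, in gas-phase electronic energy. The overall step has a -56.0 kcal/mol reaction energy between the separate, relaxed molecules of both sides. The reactants face a barrier of 6.2 kcal/mol. The blind forecast of 11.0 kcal/mol for the barrier proved 4.8 kcal/mol too high. The path started from a single starting conformer.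

Now the saddle point itself. The charges and the Wiberg bond orders were taken from GFN2-xTB. The two forming bonds show a C7-C6 bond order of 0.27 at the transition state and a C9-O5 bond order of 0.18. Beside these stand a C7-C9 bond order of 1.69, a C6-N8 bond order of 2.11 and an N8-O5 bond order of 1.35. Between the partners, the substrate has given up electron density at the saddle point, and the cyclohexyl nitrile oxide has taken up electron density at the transition state.

Distances make up the final question. The new ring of the product has a C7-C6 distance of 1.51 Å at the path's product end and a C9-O5 distance of 1.45 Å at the product end of the path. Back at the saddle point, the carbon-carbon contact has C7-C6 of length 2.16 Å in the transition structure. The guess of 2.22 Å for C7-C6 proved 0.06 Å too long. The carbon-oxygen contact in that structure has C9-O5 of length 2.31 Å at the transition state. The guess of 2.38 Å for C9-O5 came out 0.07 Å too long.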